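I start at the reactant end of the path, where every bond stands as drawn. The reaction is `NC(=O)[c:9]1nc[cH:6][n:1][n:8]1.CC(C)(OC(F)(F)F)[C:3]#[CH:7]>>CC(C)(OC(F)(F)F)[c:3]1[c:9](C(N)=O)nc[cH:6][cH:7]1.[N:1]#[N:8]`. I read the partners one at a time. `NC(=O)[c:9]1nc[cH:6][n:1][n:8]1` is a six-membered ring with three nitrogen atoms. N1 and N8 sit next to each other. C9 is bonded to N8 and bears the amide group. C6 carries a hydrogen and is bonded to N1. C9 and C6 are linked through N8 and N1 on one side of the ring. `[CH:7]#[C:3]C(C)(C)OC(F)(F)F` is a terminal alkyne. C7 carries the hydrogen. C3 carries the carbon with two methyl groups and the trifluoromethoxy group.

So I can read off the bonds. C9-C3 forms and C6-C7 forms. C9-N8 breaks and N1-C6 breaks. N1 and N8 leave as dinitrogen. C3 and C7 enter a new six-membered ring that keeps one nitrogen atom.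

The class of the step comes next. The step drawn here, read from left to right, is a Diels-Alder reaction of a triazine or pyridazine with an alkyne in which dinitrogen leaves in the same kinetic step. From the saddle point the path followed at this level leads down to the aromatic ring and dinitrogen; at the bicyclic adduct's geometry, far below the saddle point, it crosses a nearly flat shelf, falling only a little, without stopping at a minimum: on this path cycloaddition and loss of dinitrogen are one step.

I fix the terms before any number. The level is B3LYP-D3(BJ)/def2-SVP in the gas phase, the energies are given in electronic energy and a barrier is counted from the complex of the two partners, unless something else is named. The bond orders are of Wiberg's kind, in the IAO basis.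

Where does the transition state lie? The transition state lies at 14% of the stretch of the path in which the bonds change. The atoms to watch there are C6, C7, C9 and C3. At 14% of the stretch of the path in which the bonds change, the electronic energy at B3LYP-D3(BJ)/def2-SVP in the gas phase is 26.1 kcal/mol above the complex of the two partners, with C9-C3 at 2.38 Å (bond order 0.27), C6-C7 at 2.05 Å (0.40), C9-N8 at 1.38 Å (1.24), N1-C6 at 1.38 Å (1.24).

How high is that barrier? The calculation gives a barrier that comes to 26.1 kcal/mol in electronic energy above the complex of the two partners at B3LYP-D3(BJ)/def2-SVP in the gas phase. Beside it stands a barrier that comes to 28.7 kcal/mol in electronic energy above the complex of the two partners at ωB97M-V/def2-TZVP//B3LYP-D3(BJ)/def2-SVP in the gas phase.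

How far have the four bonds moved at the transition state? At the transition state the four forming and breaking bonds stand, on average, at 20% of their change in bond order; under 40% counts as early and over 60% as late, so it is early; the per cent of the stretch measures something else, the place on the way.

Next I take the sequence. Do the bonds change together or one after the other? Along the path C6-C7 changes before N1-C6, and along the path C9-C3 changes before C9-N8. By what place on the path has each new bond made its change? C6-C7 has made half of its change by 23% of the stretch of the path in which the bonds change, and C9-C3 has made half of its change by 30% of that stretch. And the two ring bonds that break? C9-N8 has made half of its change by 70% of that stretch, and N1-C6 has made half of its change by 70% of that stretch. Do C9-N8 and N1-C6 move as a pair? Along the path N1-C6 and C9-N8 change together. The path runs in two stages through a single transition state, with no minimum between them.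

C9-N8 and N1-C6 are the bonds to look at now. At 76% of the stretch of the path in which the bonds change, the electronic energy at B3LYP-D3(BJ)/def2-SVP in the gas phase is 25.9 kcal/mol below the complex of the two partners, with C9-C3 at 1.48 Å (bond order 1.08), C6-C7 at 1.46 Å (1.14), C9-N8 at 1.81 Å (0.55), N1-C6 at 1.79 Å (0.57). From the point at 76% of that stretch the energy has 67.9 kcal/mol yet to fall to the minimum at the product end of the path. The drawn step has a reaction energy that comes to -93.8 kcal/mol in electronic energy between the minima at the two ends of the path at B3LYP-D3(BJ)/def2-SVP in the gas phase.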